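`C/[N+:6]([CH2-:7])=[CH:5]\C#N.CO[C:2](C)=[CH2:1]`

Two carbon-carbon bonds have to be made: C5-C1 forms and C7-C2 forms. The partners are `C/[N+:6]([CH2-:7])=[CH:5]\C#N` and `CO[C:2](C)=[CH2:1]`, and the product is `CO[C@@:2]1(C)[CH2:7][N:6](C)[C@H:5](C#N)[CH2:1]1`. In the charged partner, N6 carries a formal positive charge and a methyl group. It is drawn with a double bond to C5 and a single bond to C7, the methylene carbon with the formal negative charge. C5 bears a hydrogen and the cyano group. In the other partner, C1 is an unsubstituted methylene end, drawn with a double bond to C2. C2 carries both a methyl group and a methoxy group. The methylene end of the alkene joins the carbon with the cyano group, and the disubstituted alkene carbon joins the methylene end of the charged partner.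

Joining the ends in this way links C5, N6 and C7 to C2 and C1, so a five-membered ring closes. As drawn, the product holds single bonds only around this ring, and C1-C2 drops to a single bond. No bond is broken outright. The transition state that was located has the endo shape. Endo and exo go by the alkene's methyl group here, and not by its ether group.

Several things are open. How far apart do the two pairs of carbon atoms stand where the bond changes set in, and what is the energy there? Where on the path does the transition state lie? Does one new bond run in front of the other at the top? How high is the barrier?

Two conventions are needed to read the path: bond orders are Wiberg bond orders in the IAO basis and charges are IAO charges. For the energies, the level is B3LYP-D3(BJ)/def2-SVP in the gas phase and the energies are given in electronic energy, unless something else is named; a barrier is counted from the complex of the two partners.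

The thing to look at near the reactant end is the pair of carbon-carbon distances across the gap between the partners. In the calculation, at 3% of the stretch of the path in which the bonds change the electronic energy at B3LYP-D3(BJ)/def2-SVP in the gas phase is 4.7 kcal/mol above the complex of the two partners, with C5-C1 at 2.81 Å (bond order 0.05), C7-C2 at 2.77 Å (0.06).

The next place to inspect is the top of the profile, again through the same two contacts and their bond orders. On the location of the saddle point, the transition state lies at 42% of the stretch of the path in which the bonds change. For the molecule there, at 42% of the stretch of the path in which the bonds change the electronic energy at B3LYP-D3(BJ)/def2-SVP in the gas phase is 9.8 kcal/mol above the complex of the two partners, with C5-C1 at 2.44 Å (bond order 0.27), C7-C2 at 2.29 Å (0.30). By the measure of bond progress, judged by how far the bond changes have come, the transition state is early.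

Which of the two new bonds has come further at this point? The computed bond orders show that at the transition state, C7-C2 and C5-C1 are about equally far along. Is there a pause between the two closures further along? Over the whole course, along the path the bonds change in one stage.

What remains is the height of the climb. The optimised saddle point gives a barrier of 9.8 kcal/mol in electronic energy above the complex of the two partners at B3LYP-D3(BJ)/def2-SVP in the gas phase. A single-point energy on the same geometries yields a barrier of 11.1 kcal/mol in electronic energy above the complex of the two partners at ωB97M-V/def2-TZVP//B3LYP-D3(BJ)/def2-SVP in the gas phase.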